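The question is what barrier belongs to the exchange between methacrylic acid and acetamide in two kinds of calculation, where this step stands among its class, and what is to be allowed for on a next step of that class. In methacrylic acid, `C=[C:9](C)[C:7](=O)O`, the reacting carbon C7 is a carboxyl carbon: it bears a doubly bonded oxygen and a hydroxyl group, and its third neighbour is C9. C9 is an alkene carbon, carrying a methyl group and a double bond to a terminal methylene group. In acetamide, `C[C:4](=O)[NH2:1]`, the reacting carbon C4 bears a methyl group and a doubly bonded oxygen, and its third neighbour is the nitrogen N1, which carries two hydrogens. The reaction as drawn is `C=[C:9](C)[C:7](=O)O.C[C:4](=O)[NH2:1]>>C=[C:9](C)[C:4](C)=O.O=[C:7](O)[NH2:1]`. A class means here the same pattern of bonds that form, break or change their order, between the same elements; its members are steps of two public data sets, computed anew. Two bonds break and two bonds form in the same step. C7-C9 breaks and C4-N1 breaks, while C4-C9 forms and N1-C7 forms. The four reacting atoms are C4, C9, C7 and N1, and at the saddle point they form a ring of four atoms. No hydrogen changes its place as drawn: both hydrogens remain on N1, and the hydroxyl group remains on C7. The carbon-oxygen double bonds at C4 and C7 and the double bond between C9 and its methylene group stand on both sides of the reaction. The products are the ketone `C=[C:9](C)[C:4](C)=O`, where C4 now bears the alkene carbon C9 through a new bond, and carbamic acid, `O=[C:7](O)[NH2:1]`, where C7 now bears N1 through a new bond. Geometries from B3LYP-D3(BJ)/def2-SVP; on them electronic energies in the gas phase, barriers from the separated molecules. From M06-2X/def2-TZVP to ωB97M-V/def2-TZVP this step's barrier goes from 81.5 kcal/mol to 82.1 kcal/mol: by +0.6 kcal/mol. The 34 steps of its class computed alike show +1.3 kcal/mol in the median for that change, eight of ten between +0.6 kcal/mol and +1.8 kcal/mol: this step lies at the lower edge of that span. In eight of ten or more of these steps the class's median, added to the barrier at M06-2X/def2-TZVP, gave the barrier at ωB97M-V/def2-TZVP to within 0.7 kcal/mol: on a next step of the class computed alike allow for that much. For this step the sum is 82.8 kcal/mol and the barrier at ωB97M-V/def2-TZVP 82.1 kcal/mol: 0.7 kcal/mol apart, within the allowance; without the median added the miss is 0.6 kcal/mol; this step is itself among the 34 steps counted.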